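Which bonds change in the step `c1c(C)c(O)c([c:6]c1N(C(=O)Nc1ccccc1)C[CH:1]=[CH2:8])C>>C1N(C(Nc2ccccc2)=O)c2cc(c(O)c([c:6]2[CH2:8][CH:1]1)C)C`, how long are they at the transition state, and how large is the barrier?

C8-C6 has to form: it joins the terminal methylene carbon C8 of the allyl group to the aryl carbon C6, the radical centre of the reactant. C8-C1 turns into a single bond. The drawn structures show no bond that breaks. In the product the radical centre is C1. As drawn, the step is a six-membered ring closure by an aryl radical on an allyl group.

C6 lies in the benzene ring between the carbon that bears the nitrogen and a carbon that bears a methyl group. The same ring also carries a hydroxy group and a second methyl group. C1 has one hydrogen and is joined to C8 and to the methylene carbon on that nitrogen. The nitrogen also holds a carbonyl group, which is bonded to a second nitrogen bearing a phenyl ring.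

Which lengths does the transition state have for the forming bond and for C8-C1? The calculation shows C8-C6 measuring 2.31 Å in the transition structure, beside C8-C1 measuring 1.35 Å at the saddle point. For comparison, the alkene of the reactant has a C8-C1 distance of 1.32 Å at the start of the path. The closed ring carries a C8-C6 distance of 1.51 Å at the path's end and a C8-C1 distance of 1.49 Å at the path's end.

How high does the barrier lie, and where does the step end? For the energies, counting starts at the reactant-side minimum, with gas-phase electronic energy. Geometries and energies were taken from a neural network potential, OrbMol v2. The ring closure has a barrier that comes to 4.3 kcal/mol. Across the whole step the calculation finds a reaction energy of -37.8 kcal/mol from start to end of the path. A single starting conformer stands behind the barrier. The potential imitates ωB97M-V with def2-TZVPD.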